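The forecaster could see the structures, the bonds that change, the level of theory and the medium. It could see no number of the calculation: no energy, no distance, no bond order and no charge.

The step as drawn is `COC(=O)C[C:7](=[O:1])[CH:2]=[C:6]=[O:3].C[C:5]#[C:4]C>>COC(=O)C[c:7]1[o:1][c:5](C)[c:4](C)[c:6](=[O:3])[cH:2]1`.

As drawn, from left to right, this step is a [4+2] cycloaddition of an alpha-oxoketene with an alkyne to a 4H-pyran-4-one.

Partner A is `COC(=O)C[C:7](=[O:1])[CH:2]=[C:6]=[O:3]`, which bears O1, C2, O3, C6 and C7, and partner B is `C[C:5]#[C:4]C`, which bears C4 and C5.

Partner A has a chain that runs from O1 over C7 and C2 to C6, and C6 carries O3. C7 also bears the methylene group that leads to the ester group. Partner B has a methyl group on each of C4 and C5. Two new bonds are drawn, O1-C5 and C6-C4. The product holds a six-membered ring with a ring carbonyl group.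

What would a reader of these structures make of them? The forecaster reasoned that C6 would be strongly electrophilic between its two double bonds, and it thought that C6 would be the natural point of first attack by the alkyne. The forecaster judged that O1 would be a comparatively weak nucleophile. It expected C6-C4 to be developed at the transition state, and it expected O1-C5 to stay behind. The forecaster guessed a length for each of the two bonds on that reasoning.

The forecaster expected a strongly exergonic reaction to pull the transition state toward the reactants. It reasoned that the developed C6-C4 bond would keep the transition state from being very early, and it concluded that the transition state would be central. For the barrier, the forecaster thought that an alkyne would be a poor partner compared with an alkene. It expected a large entropic cost from two molecules combining, and it put its figure for the barrier on those two grounds.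

How far apart are the atoms of the new bonds at the saddle point? The optimised structure has a C6-C4 distance of 1.81 Å at the transition state. The forecast of 2.05 Å for C6-C4 was 0.24 Å too long. The oxygen side of the ring shows an O1-C5 distance of 2.40 Å. The forecast of 2.65 Å for O1-C5 was 0.25 Å too long. The finished ring has a C6-C4 distance of 1.48 Å at the product end of the path, beside an O1-C5 distance of 1.37 Å.

How far have these two bonds come in electronic terms? By bond order is meant the Wiberg bond order in the IAO basis, by charge the IAO charge, at B3LYP-D3(BJ)/def2-SVP. The bond order of O1-C5 at the transition state, 0.11, is smaller than that of C6-C4, 0.53. O1-C5 has covered 11% of the way to its product bond order at the transition state, and C6-C4 has covered 50% of the way to its product bond order. On average the two forming bonds stand at 31% of their change in bond order. The blind forecast that the transition state would be central does not hold: the saddle point is early. Along the path O1-C5 lags behind C6-C4. Along the path the bonds change in one stage.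

What of the bonds that are already there? In the drawing, O1-C7 and C2-C6 drop to single bonds, C5-C4 drops from a triple to a double bond, and C7-C2 rises to a double bond. The chain of partner A carries a bond order of 1.24 for C7-C2 at the transition state, a bond order of 1.63 for O1-C7 and a bond order of 1.38 for C2-C6. The two alkyne carbons share a bond order of 2.26 for C5-C4, and the ketene end carries a bond order of 1.80 for C6-O3.

Has charge moved between the two molecules? Partner A has taken up 0.34 e of charge at the transition state, and partner B has given up 0.34 e of charge at the transition state. The calculation assigns C6 a charge of 0.50 e on C6 at the reactant end of the path and a charge of 0.39 e on C6 at the transition state. The atom C5 carries a charge of -0.06 e on C5 at the reactant end of the path and a charge of 0.16 e on C5 at the transition state.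

What remains is the price of reaching this structure. Unless something else is named, an energy here is a free energy (low modes after Grimme, 1 M) at ωB97M-V/def2-TZVP on geometries from B3LYP-D3(BJ)/def2-SVP in the gas phase, and a barrier is counted from the separated molecules. The electronic distortion energy of partner A at B3LYP-D3(BJ)/def2-SVP in the gas phase, 30.0 kcal/mol, is larger than that of partner B, 13.5 kcal/mol. Against these costs stands an electronic interaction energy of -28.3 kcal/mol between the two distorted partners at the transition state at B3LYP-D3(BJ)/def2-SVP in the gas phase. The step as a whole ends with a reaction energy of -38.8 kcal/mol in free energy (low modes after Grimme, 1 M) between the separate, relaxed molecules of the two sides at ωB97M-V/def2-TZVP//B3LYP-D3(BJ)/def2-SVP in the gas phase. The electronic profile has a barrier in electronic energy above the separated molecules at B3LYP-D3(BJ)/def2-SVP in the gas phase that comes to 15.1 kcal/mol. The free-energy profile has a barrier in free energy (low modes after Grimme, 1 M) above the separated molecules at ωB97M-V/def2-TZVP//B3LYP-D3(BJ)/def2-SVP in the gas phase that comes to 33.4 kcal/mol. The blind forecast of 28.0 kcal/mol for the barrier in free energy (low modes after Grimme, 1 M) above the separated molecules at ωB97M-V/def2-TZVP//B3LYP-D3(BJ)/def2-SVP in the gas phase was 5.4 kcal/mol too low.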